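A: How high is the barrier in this copper step?

B: We will get there, but first the drawing. `[Cu:2]<-1([B:1]2OC(C)(C(C)(O2)C)C)(<-[CH2:5]=[CH:4]1CNCCCCNC)<-[P:3](C1CCCCC1)(C1CCCCC1)C1CCCCC1>>[Cu:2](<-[P:3](C1CCCCC1)(C1CCCCC1)C1CCCCC1)[C@H:4]([CH2:5][B:1]1OC(C(C)(C)O1)(C)C)CNCCCCNC`. Behind both energies and geometries stands a neural network potential named OrbMol v2; OrbMol v2 aims to copy ωB97M-V/def2-TZVPD, and a small network taught at that level on like steps corrected geometries and energies alike.

A: What sits on the metal in that start structure?

B: An arrow shows a ligand atom that lends electrons to the metal, and arrows from neighbouring carbons stand for one side-on hold. The ligands of Cu2 at the start include tricyclohexylphosphine. Cu2 also carries B1, the boron of a five-membered ring with two oxygens and four methyl groups on its carbons, a pinacol boronate. Then comes the alkene C4-C5.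

A: What hangs on that alkene?

B: C5 is a bare methylene. C4 carries one hydrogen and a chain with two secondary amines, ending in a methylamino group.

A: And which atoms move?

B: The step is the shift of a boryl group from copper to the end carbon of a bound alkene. In the drawing C5-B1 forms while Cu2-B1 and Cu2-C5 break. C4-C5 starts as a double bond and ends as a single bond.

A: Which carbon holds copper afterwards?

B: C4 holds Cu2 in the end drawing, as a stereocentre, and the drawing set the direction of addition, the calculation did not find it, and the direction with Cu2 on C5 is not told here.

A: Do the amines of the chain take part?

B: No other reactive group of the molecule was examined.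

A: And the spin state?

B: All three points were calculated with paired spins, as a singlet.

A: Now the shape around copper, please.

B: In the reactant form Cu2-B1 is 2.04 Å, at the transition state 2.09 Å. Cu2-C5 is 2.11 Å in the reactant form, 1.99 Å at the transition state and 2.98 Å in the product form. Cu2-C4 passes from 2.17 Å through 2.01 Å at the transition state to 1.96 Å. In the reactant form C4-C5 is 1.37 Å, at the transition state 1.48 Å, in the product form 1.54 Å. In the reactant form Cu2-P3 is 2.26 Å, at the saddle point 2.18 Å, in the product form 2.22 Å.

A: How long is the new bond along the way?

B: The saddle-point length of C5-B1 is left out, as the method fixes it less well. In the product form C5-B1 is 1.56 Å.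

A: Back to my first question, then.

B: Gas-phase electronic energy is meant, measured from the first minimum. The step passes a saddle point 13.6 kcal/mol above the start. The barrier belongs to a single initial conformer.

A: And where does it finish?

B: The end lies 20.1 kcal/mol below the start, and the barrier stands at 33.7 kcal/mol for the reverse step.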